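In `C[C:8](Cl)=[C:9]=O.CC(C)[CH:6]=[C:7]=O>>CC(C)[C@@H:6]1[C:9](=O)[C@@:8](C)(Cl)[C:7]1=O`, two bonds have to be made, C8-C7 and C9-C6, and C8-C9 and C6-C7 each drop to a single bond. The step drawn here, read from left to right, is a [2+2] cycloaddition of two ketenes to a cyclobutane-1,3-dione. One molecule, `C[C:8](Cl)=[C:9]=O`, is a ketene whose terminal carbon C8 bears a methyl group and a chlorine atom, and whose central carbon C9 bears the oxygen. The other, `CC(C)[CH:6]=[C:7]=O`, is a ketene whose terminal carbon C6 bears one hydrogen and an isopropyl group, and whose central carbon C7 bears the oxygen. Each new bond runs from the terminal carbon of one ketene to the central carbon of the other. What is new in the product is a four-membered carbon ring, in which C7 and C9 are ketone carbons and C6 and C8 lie between them. C8 now carries its methyl group and chlorine atom plus two ring bonds, and C6 carries its hydrogen and isopropyl group plus two ring bonds. Both C6 and C8 are stereocentres in the product as drawn. Gas phase, electronic energies, barriers from the separated molecules; the geometries come from B3LYP-D3(BJ)/def2-SVP. From M06-2X/def2-TZVP to ωB97M-V/def2-TZVP this step's barrier goes from 20.0 kcal/mol to 19.0 kcal/mol: by -1.0 kcal/mol. That move has a median of -0.5 kcal/mol in its class (50 steps computed alike) and runs from -1.4 kcal/mol to +0.1 kcal/mol in eight of ten: this step lies inside that span. The class's median move is small, -0.5 kcal/mol, so it is the allowance that counts; the barrier at ωB97M-V/def2-TZVP of a next step computed alike is estimated by its barrier at M06-2X/def2-TZVP with the class's median added, give or take 0.9 kcal/mol: of the steps counted, eight of ten or more bear that out. If nothing is added, this step's barrier at M06-2X/def2-TZVP is 1.0 kcal/mol off the one at ωB97M-V/def2-TZVP; with the median added the sum reads 19.5 kcal/mol and misses by 0.5 kcal/mol: within the allowance. The 50 steps counted include this step.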